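`C/[N:4]=[CH:1]/[C:9]([N+](=O)[O-])=[C:3](/C)[CH3:8]`

The nitro member, `C/N=C/C(=C(C)C)[N+](=O)[O-]`, carries a nitro group on C9, and the cyclobutyl member, `C/N=C/C(=C(C)C)C1CCC1`, carries a cyclobutyl ring on that same atom. Everything else is common to the two: a methyl group on N4, a hydrogen on C1, and two methyl groups on C3, one of which is C8. The reaction as drawn for the nitro member is `C/[N:4]=[CH:1]/[C:9]([N+](=O)[O-])=[C:3](/C)[CH3:8]>>C[NH:4]/[CH:1]=[C:9](/[N+](=O)[O-])[C:3](C)=[CH2:8]`. H8 moves from C8 to N4: H8-N4 forms and H8-C8 breaks. In the same step C8-C3 rises to a double bond and C9-C1 rises to a double bond, while C3-C9 drops to a single bond and C1-N4 drops to a single bond. The varied group thus stands on the middle atom of the five-atom chain from N4 to C8, and that atom is bonded to neither end.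

The forecaster reasoned that a group on this middle atom should speak clearly. The forecaster pictured the moving hydrogen giving the step some proton-transfer character, with negative charge building in the carbon framework. The forecaster argued that a nitro group on C9 could absorb that charge directly. The forecaster thought that the push-pull product of the nitro member should lend the transition state part of its stabilization. The cyclobutyl group was expected to offer none of this. The forecaster concluded that the nitro member should have the lower barrier, and that a clear gap should separate the two.

The level is ωB97M-V/def2-TZVP//B3LYP-D3(BJ)/def2-SVP in the gas phase and the energies are given in electronic energy, unless something else is named; a barrier is counted from the reactant at its lowest located minimum. The blind forecast that the nitro member would have the lower barrier holds: the barrier in electronic energy above the reactant at its lowest located minimum at ωB97M-V/def2-TZVP//B3LYP-D3(BJ)/def2-SVP in the gas phase for the nitro member, 24.5 kcal/mol, is lower than that for the cyclobutyl member, 27.7 kcal/mol. As to the size of the gap, the blind forecast of 4.0 kcal/mol for the gap by which the nitro member would lie below the other, both barriers taken in electronic energy above the reactant at its lowest located minimum at ωB97M-V/def2-TZVP//B3LYP-D3(BJ)/def2-SVP in the gas phase, came out 0.8 kcal/mol too large, which counts as a hit. In the calculation, the barrier in electronic energy above the reactant at its lowest located minimum at ωB97M-V/def2-TZVP//B3LYP-D3(BJ)/def2-SVP in the gas phase of the nitro member lies 3.2 kcal/mol below that of the cyclobutyl member.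

Each transition state can now be read bond by bond. Bond orders are Wiberg bond orders in the IAO basis and charges are IAO charges, at B3LYP-D3(BJ)/def2-SVP. For the bond that forms, H8-N4 at the transition state of the nitro member, 1.35 Å, is longer than that bond at the transition state of the cyclobutyl member, 1.31 Å. At the atom receiving the hydrogen, the charge on N4 at the transition state of the nitro member, -0.24 e, is more positive than that at the transition state of the cyclobutyl member, -0.27 e. For the bond that breaks and the atoms it joins, the two members are about the same in the H8-C8 distance, the charge on H8 and the charge on C8, all at the transition state. Within the nitro member, at the transition state of the nitro member, H8-C8 and H8-N4 are about equally far along, and H8-C8 and H8-N4 are about equally far along at the transition state of the cyclobutyl member. The transition state is central in both members.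

The step ends in `C=C(C)/C(=C\NC)[N+](=O)[O-]` for the nitro member and `C=C(C)/C(=C\NC)C1CCC1` for the cyclobutyl member. Between the two ends, the reaction energy in electronic energy between the reactant and the product, each at its lowest located minimum at ωB97M-V/def2-TZVP//B3LYP-D3(BJ)/def2-SVP in the gas phase for the cyclobutyl member, 1.4 kcal/mol, is higher than that for the nitro member, -3.3 kcal/mol. For the level that supplied the geometries, the barrier in electronic energy above the reactant at its lowest located minimum at B3LYP-D3(BJ)/def2-SVP in the gas phase for the nitro member, 19.9 kcal/mol, is lower than that for the cyclobutyl member, 23.8 kcal/mol.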